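In `C[C:6]12C[CH:9]1[C:3](=O)[NH:5]2` two ring bonds are at stake: C9-C3 breaks and C6-N5 breaks. The drawing shows C6, C9, C3 and N5 joined in a ring of four atoms, fused along C6-C9 to a ring of three atoms; C6 carries a methyl group and C3 a doubly bonded oxygen. When the two bonds are cut, the molecule falls into two fragments, `C[C:6]1=[CH:9]C1` and `O=[C:3]=[NH:5]`. C6-C9 rises to a double bond in the hydrocarbon fragment, and N5-C3 rises to a double bond in the other fragment. At the transition state the reacting atoms form a ring of four atoms. Which other reactions change the same bonds, and what can they tell about the height of this barrier before the case itself is treated?

The class is defined by the bonds that break and change their bond order (C9-C3 and C6-N5 break, and C6-C9 and N5-C3 change their bond order), by one reactant molecule and by the RGD1 data set, computed anew at B3LYP-D3(BJ)/def2-SVP; nothing else is shared by rule. The numbers of the class are counted over the 40 reactions of this class from the RGD1 data set that we have computed anew, each with a path of our own that joins its two ends.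

A set of related reactions is useful as a yardstick only when its reliability has been tested on its own members. For the energies that follow, the level is ωB97M-V/def2-TZVP//B3LYP-D3(BJ)/def2-SVP in the gas phase and the energies are given in electronic energy, unless something else is named; a barrier is counted from the minimum at the reactant end of the path. How close does the yardstick come within the set? The test yields a mean absolute error of 11.5 kcal/mol for the card's own estimate of the barrier in electronic energy (the median of the other members), each member left out in turn. Where does the set itself lie on the energy scale? Its centre, the anchor of what follows, is a median barrier of the class of 51.0 kcal/mol in electronic energy above the minimum at the reactant end of the path. The spread around it is marked at one end by a 10th-percentile barrier of the class of 37.8 kcal/mol. The other end is marked by a 90th-percentile barrier of the class of 75.7 kcal/mol. The thermochemistry of the set is summarised by a median reaction energy of the class of 22.0 kcal/mol in electronic energy.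

What does this give for the bicyclic lactam drawn above? As for the barrier, the class card's estimate of 50.1 kcal/mol for the barrier in electronic energy above the minimum at the reactant end of the path at ωB97M-V/def2-TZVP//B3LYP-D3(BJ)/def2-SVP in the gas phase, made without this reaction, came out 11.4 kcal/mol too low. The explicit treatment of the path from `CC12CC1C(=O)N2` to the two fragments finds a barrier of 61.5 kcal/mol in electronic energy above the minimum at the reactant end of the path at ωB97M-V/def2-TZVP//B3LYP-D3(BJ)/def2-SVP in the gas phase. Across the same path the calculation gives a reaction energy of 26.9 kcal/mol in electronic energy between the minima at the two ends of the path at ωB97M-V/def2-TZVP//B3LYP-D3(BJ)/def2-SVP in the gas phase.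

The geometry of the saddle point can be approached in the same way, bond by bond. How far apart are the atoms of the two breaking bonds in the set? For one bond the set shows a median C6-N5 length of 2.20 Å at the transition states of the class, and for the other the upper end of the range is a 90th-percentile C9-C3 length of 2.57 Å. Turning to the carbon-carbon bond of the present case, the class card's estimate of 1.89 Å for C9-C3 at the transition state, made without this reaction, came out 0.17 Å too long. For the carbon-nitrogen bond, the class card's estimate of 2.14 Å for C6-N5 at the transition state, made without this reaction, came out 0.39 Å too short. The optimised saddle point itself has 1.72 Å for C9-C3 and 2.53 Å for C6-N5 at the transition state. Which of the two bonds has changed further at this point? As a measure of bonding, bond orders are Wiberg bond orders in the IAO basis, at B3LYP-D3(BJ)/def2-SVP. By that measure, at the transition state, C9-C3 is less advanced than C6-N5. Regarding the place of the saddle point along the path, this is a central transition state.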